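Bonds to account for in `[F:5][C:9][F:1].CC(C)(c1ccco1)[C:8]#[CH:4]>>CC(C)(c1ccco1)[C:8]1=[CH:4][C:9]1([F:5])[F:1]`: C9-C4 and C9-C8 have to be made, and the list of bonds to break is empty. As drawn, from left to right, this step is an addition of a singlet carbene to an alkyne (a cyclopropene forms). The carbene is difluorocarbene, `[F:5][C:9][F:1]`: C9 carries F5 and F1 and nothing else. The alkyne `[CH:4]#[C:8]C(C)(C)c1ccco1` is terminal. C4 is its end carbon and bears one hydrogen. C8, the inner alkyne carbon, bears a quaternary carbon, and that carbon holds two methyl groups and a furan ring, joined through the ring carbon next to the furan oxygen. What is new in the product `CC(C)([C:8]1=[CH:4][C:9]1([F:5])[F:1])c1ccco1` is a three-membered ring of C4, C8 and C9, with C4-C8 drawn as a double bond where the alkyne had a triple bond. C9 is the saturated ring carbon, bearing F5 and F1; C4 bears its hydrogen, and C8 the quaternary carbon. On geometries from B3LYP-D3(BJ)/def2-SVP throughout: electronic energies in the gas phase, with barriers from the separated molecules. This step's barrier is 5.4 kcal/mol at B3LYP-D3(BJ)/def2-SVP and 11.9 kcal/mol at ωB97M-V/def2-TZVP: it moves by +6.5 kcal/mol. The moves of 112 steps computed alike in its class have the median +6.8 kcal/mol; eight of ten of those steps lie between +5.8 kcal/mol and +7.5 kcal/mol: this step lies inside that span. Take the barrier at B3LYP-D3(BJ)/def2-SVP of a next step computed alike and add the median of its class; the barrier at ωB97M-V/def2-TZVP should lie within 1.0 kcal/mol of that: in eight of ten cases or more a counted step stayed within the allowance. Left as it stands, this step's 5.4 kcal/mol at B3LYP-D3(BJ)/def2-SVP lies 6.5 kcal/mol from its barrier at ωB97M-V/def2-TZVP; the class's median added gives a sum of 12.2 kcal/mol, 0.3 kcal/mol away: within the allowance. This step belongs to the 112 steps counted.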